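On seeing `c1c(ccc(c1)Oc1n(nc(C)c1[CH:8]=[O:2])-c1ccccc1)Cl.[OH:7][C:4](=O)[C@H]1[N:5]([C:11]2=[CH:3]COCC2)CCC1>>c1(nn(-c2ccccc2)c(c1[C@@H:8]([C@@H:3]1COCC/[C:11]1=[N+:5]1\[C@H]([C:4](=O)[O-:7])CCC1)[OH:2])Oc1ccc(Cl)cc1)C`, the forecaster thought of a carbon-carbon bond forming with the acid group of the proline unit as an internal proton donor. The drawing shows an addition of a proline enamine to an aldehyde.

The substrate is an aldehyde on a pyrazole ring, and the ring carbon bearing the formyl group sits between a carbon with a methyl group and a carbon with a chlorophenoxy group. The pyranone proline enamine has N5 on C11, and C11 is double-bonded to C3 inside a six-membered ring that holds one oxygen. Its acid group carries H7 on O7. In the drawing, C8-C3 and O2-H7 form and H7-O7 breaks. C11-C3 turns into a single bond, N5-C11 becomes a double bond and C8-O2 turns into a single bond. The drawn product has a positive charge on N5 and a negative charge on O7.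

The forecaster pictured C3 attacking C8 as H7 moved from O7 to O2. It reasoned that the aldehyde would be only weakly electrophilic because the electron-rich pyrazole and its aryloxy donor would feed the formyl group. The forecaster expected the aryloxy and methyl neighbours to make C8 harder to reach. The enamine should be a good donor, with its ring oxygen taking only a little away. In the gas phase, charge separation toward an iminium carboxylate should find poor support beyond the close contact of the two charged ends. The forecaster assumed that the acid would bind the aldehyde oxygen beforehand and that most of the cost of association would be gone. It judged that the ordered ring would give up some freedom all the same. The acid would also have to pay for a developing ion pair, and the poor aldehyde should raise the barrier somewhat. The forecaster expected a tight transition state with a fairly short C8-C3 bond. It reasoned that the proton transfer would have to be advanced enough to avoid a naked alkoxide. The forecaster expected H7 to be partly shifted and H7-O7 to be stretched, since the alkoxide would grow more basic as the carbon-carbon bond formed.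

Energies and geometries stem from OrbMol v2 (a neural network potential). The measure is gas-phase free energy (low modes treated after Grimme, 298 K, 1 atm), from the two partners' complex.

For this step the computation yields a barrier of 17.1 kcal/mol. The blind guess of 14.0 kcal/mol for the barrier proved 3.1 kcal/mol too low. The drawn product comes with a reaction energy of 6.2 kcal/mol from the first minimum to the last. Only one starting conformer and arrangement of the partners was followed.

Now the geometry. The optimised structure has C8-C3 measuring 1.95 Å at the saddle point; the forecast of 2.05 Å for C8-C3 came out 0.10 Å too long. For comparison, the product has C8-C3 of length 1.58 Å at the path's end.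

Next come the bond orders, and GFN2-xTB gave the Wiberg bond orders. Around the new carbon-carbon link the structure shows a C8-C3 bond order of 0.45 in the transition state and a C8-O2 bond order of 1.38. The enamine part shows a C11-C3 bond order of 1.31 and an N5-C11 bond order of 1.40. The acid group shows an O7-C4 bond order of 1.27.

That leaves the proton. On the side of O2 the structure has an O2-H7 length of 1.38 Å at the saddle point and an O2-H7 bond order of 0.24. The product has O2-H7 at 0.99 Å at the product end. On the side of O7, the reactant has H7-O7 of length 0.98 Å at the reactant end of the path. The optimised structure carries an H7-O7 bond order of 0.59 in the transition structure and H7-O7 at 1.08 Å in the transition structure. On the acid side, the guess of 1.15 Å for H7-O7 ended up 0.07 Å too long. The potential approximates ωB97M-V in def2-TZVPD. To agree with DFT on steps of this kind, the energy of the saddle point was lowered by three tenths of a kcal/mol.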